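`O=C(NO)c1cc2n(c1)C[CH2:5][N:6]([C:3]([c:1]1cc3ccccc3s1)=[O:4])[CH2:2]2`
`COc1cnc(-n2cnc(C)n2)c2[nH]cc(C(=O)C(=O)N3C[C@@H]4[C@H](C3)[CH2:7][N:11]([C:12](=[O:9])[C:10]3=CCCCC3)[CH2:8]4)c12`

A benzothiophene ring hangs on carbonyl carbon C3, and the nitrogen N6 sits in a piperazine ring, flanked by the methylene carbons C2 and C5, in `O=C(NO)c1cc2n(c1)C[CH2:5][N:6]([C:3]([c:1]1cc3ccccc3s1)=[O:4])[CH2:2]2`, compound P. That piperazine ring is fused to a pyrrole carrying a hydroxamic acid. A cyclohexene ring, joined through its alkene carbon C10, sits on carbonyl carbon C12 in `COc1cnc(-n2cnc(C)n2)c2[nH]cc(C(=O)C(=O)N3C[C@@H]4[C@H](C3)[CH2:7][N:11]([C:12](=[O:9])[C:10]3=CCCCC3)[CH2:8]4)c12`, compound Q, and N11 belongs to a fused pair of pyrrolidine rings, with the methylene carbons C7 and C8 beside it. In `COc1ccc2c(O[C@@H]3C[C@@H:15]([C:16](=O)O)[N:20]([C:14](=[O:18])[C@@H:19]([NH:13]C(=O)OC(C)(C)C)C(C)(C)C)[CH2:17]3)cc(-c3ccccc3)nc2c1`, compound R, carbonyl carbon C14 carries C19, which bears a tert-butyl group and a carbamate nitrogen with H13 on it. Its N20 closes a pyrrolidine ring, between C15, which holds the carboxylic acid carbon C16, and the methylene carbon C17.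

The step, each time, is a turn around the bond from carbon to nitrogen in a tertiary amide. Next, a quick note on where my numbers come from. OrbMol v2 (a neural network potential) yielded both energies and geometries. Now the motion, taken molecule by molecule, starting with which neighbour faces the carbonyl oxygen.

The side of O4 of compound P is held by C2 in the starting form and by C5 in the final form. C3-N6 of compound P goes from 1.37 Å in the starting form to 1.44 Å at the top of the barrier and to 1.37 Å in the final form. C3-C1 of compound P turns as well on the way.

In the starting form C8 of compound Q stands on the side of O9, and in the final form C7 does. C12-N11 of compound Q is 1.36 Å in the starting form, 1.44 Å at the top of the barrier and 1.36 Å in the final form. A turn about C12-C10 of compound Q comes with the motion.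

The side of O18 of compound R is held by C15 in the starting form and by C17 in the final form. In the starting form C14-N20 of compound R is 1.36 Å, at the top of the barrier 1.44 Å, in the final form 1.38 Å. The contact H13···N20 of compound R moves from 3.6 Å through 2.3 Å at the top of the barrier to 2.6 Å. C15-C16 of compound R turns as well on the way, and the group joined through C14-C19 of compound R turns as well.

Look at the far ends too: the hydroxamic acid on P, the triazole-bearing azaindole on Q, the quinoline ether on the pyrrolidine ring of R. These molecules differ in more than the groups next to the axis. How do the barriers rank? OrbMol v2 aims to copy ωB97M-V in def2-TZVPD. Now for the energies. The zero is the first minimum, in gas-phase electronic energy. My notes list a climb of 9.9 kcal/mol to the saddle point for compound P and a 15.2 kcal/mol barrier for compound Q. Then comes a barrier of 20.7 kcal/mol for compound R. One starting conformer of each molecule was followed. Lining up the climbs gives the answer. The barriers rise in the order compound P, compound Q, compound R. For the end points, a last look at each step. The end of compound P lies at 0.5 kcal/mol against the start, which counts as level. The step of compound Q ends 1.0 kcal/mol above its start, and the step of compound R ends 10.4 kcal/mol above its start. Each molecule has one located saddle point here, and others may exist.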